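Notes to self on this one, reading only the drawings for now. Reactant end of the path: the azide `COc1ccc(/C=C/CN=[N+]=[N-])cc1`. Labelled, the whole step as drawn: `COc1ccc(/[CH:1]=[CH:6]/[CH2:9][N:7]=[N+:4]=[N-:8])cc1>>COc1ccc([C@H:1]([CH:6]=[CH2:9])[N:8]=[N+:4]=[N-:7])cc1`.

As drawn, from left to right, this step is a [3,3]-sigmatropic shift of an allylic azide (Winstein rearrangement).

Left side, going along the chain from the aryl ring: C1 carries the ring and one hydrogen and is double-bonded to C6. C6 is joined to the methylene C9, and C9 carries the azide through N7. N4 is the central nitrogen and N8 the terminal one. That makes a row of six atoms, C1, C6, C9, N7, N4, N8, and the two ends of the row are the atoms that join. Right side: C1 carries the ring, one hydrogen and N8, and is drawn as a stereocentre. C6 and C9 are now the vinyl group, with C9 a terminal methylene. The three nitrogens stay in one row, with N4 in the middle on both sides. The methoxy group and the ring are drawn alike on both sides. So N8-C1 forms and N7-C9 breaks, while C6-C1 drops to a single bond and C9-C6 rises to a double bond.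

Conventions for these notes: energies are given in electronic energy at B3LYP-D3(BJ)/def2-SVP in the gas phase, unless something else is named, and a barrier is counted from the minimum at the reactant end of the path. Bond orders are Wiberg bond orders in the IAO basis and charges are IAO charges.

The pair to look at is N8-C1 and N7-C9: at 2% of the stretch of the path in which the bonds change the electronic energy at B3LYP-D3(BJ)/def2-SVP in the gas phase is 8.9 kcal/mol above the minimum at the reactant end of the path, with N8-C1 at 2.65 Å (bond order 0.04), N7-C9 at 1.54 Å (0.87).

Do N7-C9 and N8-C1 change together, or one after the other? Along the path N8-C1 lags behind N7-C9. The marks for each bond: N7-C9 reaches half of its change at 33% of the stretch of the path in which the bonds change, and N8-C1 reaches half of its change at 65% of that stretch. The path runs in one stage.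

Where does the transition state lie for the shift of the azide from C9 to C1? The transition state comes at 51% of the stretch of the path in which the bonds change. The two forming and breaking bonds have made 54% of their change in bond order at the transition state, on average: by that measure (under 40% early, over 60% late) it is central; where it lies on the way, in per cent of the stretch, is another measure.

How high does the exchange of N7-C9 for N8-C1 go? The calculation gives a barrier in electronic energy above the minimum at the reactant end of the path at B3LYP-D3(BJ)/def2-SVP in the gas phase that comes to 24.6 kcal/mol. Beside it stands a barrier in electronic energy above the minimum at the reactant end of the path at ωB97M-V/def2-TZVP//B3LYP-D3(BJ)/def2-SVP in the gas phase that comes to 27.6 kcal/mol.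

And at the transition state itself, which of N8-C1 and N7-C9 has come further? At the transition state, N8-C1 is less advanced than N7-C9.

What do the lengths of N8-C1 and N7-C9 look like at the middle of the stretch? At 50% of the stretch of the path in which the bonds change the electronic energy at B3LYP-D3(BJ)/def2-SVP in the gas phase is 24.6 kcal/mol above the minimum at the reactant end of the path, with N8-C1 at 2.18 Å (bond order 0.31), N7-C9 at 2.28 Å (0.26).

Again the pair N8-C1 and N7-C9: at 100% of that stretch the energy is 12.1 kcal/mol, with N8-C1 at 1.55 Å (bond order 0.85), N7-C9 at 2.87 Å (0.02).

The point at 100% of that stretch is not the path's end: its energy stands 6.9 kcal/mol above the minimum at the product end of the path. The step has a reaction energy of 5.2 kcal/mol in electronic energy between the minima at the two ends of the path at B3LYP-D3(BJ)/def2-SVP in the gas phase.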